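In `O=[c:1]1[o:5][n:9][c:2]([CH2:6]c2ccoc2)[o:4]1>>O=[C:1]=[O:5].c1cc([CH2:6][N:9]=[C:2]=[O:4])co1`, a furan ring stands next to the reacting atoms, on the methylene carbon C6, and a carbonyl oxygen sits on C1. As drawn, from left to right, this step is a loss of carbon dioxide from a dioxazolone to an isocyanate (the Lossen type). The reactant `O=[c:1]1[o:5][n:9][c:2]([CH2:6]c2ccoc2)[o:4]1` is a single molecule built on a five-membered ring of two carbons, two oxygens and one nitrogen. The ring atoms stand in the order C1, O5, N9, C2, O4, with O5 and N9 directly bonded to each other. C2 bears C6, the ring's one carbon substituent. No atom on either side of the step carries a formal charge. The product side holds two molecules. The first, `O=[C:1]=[O:5]`, is carbon dioxide, made up of C1, O5 and the carbonyl oxygen of the reactant. The second, `[O:4]=[C:2]=[N:9][CH2:6]c1ccoc1`, is the isocyanate, an open chain running from C6 through N9 and C2 to O4. One new bond appears on the product side: C6-N9 forms, which places the methylene carbon on nitrogen. Three drawn bonds are gone: C6-C2 breaks, N9-O5 breaks and C1-O4 breaks. The ring opens at two of these, N9-O5 and C1-O4, and C6-C2 lies outside it. C2-O4 rises to a double bond in the isocyanate, and O5-C1 rises to a double bond in carbon dioxide. Energies, geometries and harmonic frequencies alike come from B3LYP-D3(BJ)/def2-SVP, gas phase; in this class one molecule becomes two; the two reaction energies told here are taken between the separate, relaxed molecules of the two sides, as the product side's energy less the reactant side's; each species counts as an ideal gas at 1 atm, 298.15 K. This step has an electronic reaction energy of -38.8 kcal/mol; in free energy it stands at -53.3 kcal/mol: a correction of -14.5 kcal/mol. By itself the entropy term is -13.3 kcal/mol: each of the two products has translation and rotation of its own, where the one reactant had a single share; the rest of the correction, -1.2 kcal/mol, is zero-point energy and thermal enthalpy. Over all 8,144 computed steps in which one molecule becomes two, whatever their class, none larger than 24 non-hydrogen atoms, the corrections have their median at -15.1 kcal/mol; -17.1 kcal/mol to -13.3 kcal/mol holds four in five; for a step whose class is not counted, that gives: electronic reaction energy less 15.1 kcal/mol, margin 2.0 kcal/mol. That margin comes from the steps counted, most of which lose a small molecule, and does not hold for every class: many steps that split a molecule take off about 18 kcal/mol. Within the class, over 256 counted steps, the correction has its median at -14.1 kcal/mol; -14.6 kcal/mol to -13.7 kcal/mol holds four of five; this step's own correction lies inside that range. The class's rule gives a further step's reaction energy in free energy as its electronic reaction energy less 14.1 kcal/mol, give or take 0.5 kcal/mol, that range's farthest reach from its median; neither margin says how accurate a reaction energy is at this level: each measures the spread of the correction. Worked on this step, the rule by the count of molecules gives -53.9 kcal/mol; computed: -53.3 kcal/mol; 0.6 kcal/mol apart, inside the count's margin of 2.0 kcal/mol. With the class's median instead, -38.8 kcal/mol less 14.1 kcal/mol makes -52.9 kcal/mol, 0.4 kcal/mol away from the computed -53.3 kcal/mol, inside the class's margin of 0.5 kcal/mol; the nearer estimate is the class's.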